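What could the forecaster see? It saw the structures, the bonds that change, the level and the medium. It saw no number of the calculation. I start from the same drawing: `C/[C:7](=[CH:8]/[C:4](C(F)F)=[O:9])[O:2][SiH:1](C)C>>C[C:7](/[CH:8]=[C:4](/C(F)F)[O:9][SiH:1](C)C)=[O:2]`.

As drawn, from left to right, this step is a 1,5-shift of a silyl group between the two oxygens of a silyl enol ether of a 1,3-dicarbonyl compound.

I read the drawing slowly. On the left, Si1 sits on O2. On the right, Si1 sits on O9. Si1 carries one hydrogen and two methyl groups on both sides. C7 bears a methyl group. C4 bears a difluoromethyl group. C8 stands between C4 and C7. So O9-Si1 forms and O2-Si1 breaks. In the same step C8-C7 drops to a single bond and C4-C8 rises to a double bond. C7-O2 rises to a double bond and O9-C4 drops to a single bond.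

Now the forecaster's reasoning. The forecaster pictured silicon bound to both oxygens at once at the transition state. The forecaster reasoned that silicon accepts five partners readily. It expected a moderately easy shift, and it guessed a figure for the barrier on that ground. The forecaster reasoned that the difluoromethyl group would destabilise a carbonyl next to it. It reasoned that the methyl group would mildly stabilise one. The product should then be the more stable end, with its carbonyl next to the methyl group. The forecaster expected O2-Si1 to stay somewhat shorter than O9-Si1 at the transition state. It guessed a length for each of them. The forecaster judged the transition state central overall.

I commit to an order of my own: geometry, then bonding, then energy.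

The calculation finds a saddle point with a single imaginary frequency of 144i cm-1. I take the breaking bond next. At the reactant end I have O2-Si1 measuring 1.72 Å at the reactant end of the path. The transition state comes now. The optimised structure has O2-Si1 measuring 1.93 Å at the transition state. The forecast of 1.90 Å for O2-Si1 came out 0.03 Å too short, which counts as a hit.

Now the forming bond. At the product end I have O9-Si1 measuring 1.72 Å at the product end of the path. Back on the saddle point, the computed structure has O9-Si1 measuring 1.95 Å at the transition state. The forecast of 2.00 Å for O9-Si1 came out 0.05 Å too long, which counts as a hit. O9-Si1 at the transition state, 1.95 Å, and O2-Si1, 1.93 Å, are about the same.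

What does the imaginary mode move? Of the stretching of the two forming and breaking bonds in the imaginary mode, O9-Si1 makes up 49%. Of the stretching of the two forming and breaking bonds in the imaginary mode, O2-Si1 makes up 51%.

Next I ask how far the bonds have come. By bond order is meant the Wiberg bond order in the IAO basis, by charge the IAO charge, at B3LYP-D3(BJ)/def2-SVP. Silicon has an O9-Si1 bond order of 0.44 at the transition state and an O2-Si1 bond order of 0.45. The carbon frame and its oxygens carry a C4-C8 bond order of 1.38, a C7-O2 bond order of 1.42 and an O9-C4 bond order of 1.41. Beside them stands a C8-C7 bond order of 1.32.

I check the oxygens. I set O2 with a charge of -0.53 e at the reactant end of the path beside O2 with a charge of -0.46 e at the transition state. For the other oxygen I set O9 with a charge of -0.44 e at the reactant end of the path beside O9 with a charge of -0.45 e at the transition state.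

Now the progress of the two silicon bonds. O9-Si1 has made 61% of its change in bond order. O2-Si1 has made 37% of its change in bond order. On average the two forming and breaking bonds stand at 49% of their change in bond order. The path also has a synchronicity of 0.75 at the transition state. The blind forecast that the transition state would be central holds: the saddle point is central.

That leaves the energies. What follows is electronic energy at ωB97M-V/def2-TZVP on geometries from B3LYP-D3(BJ)/def2-SVP in the gas phase wherever nothing else is named, with each barrier counted from the minimum at the reactant end of the path. For the whole step the calculation has a reaction energy of -0.8 kcal/mol in electronic energy between the minima at the two ends of the path at ωB97M-V/def2-TZVP//B3LYP-D3(BJ)/def2-SVP in the gas phase.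

I try the medium next. Going from the gas phase to a conductor-like polarizable continuum model of acetonitrile at B3LYP-D3(BJ)/def2-SVP, in electronic energy, moves the barrier, counted from the minimum at the reactant end of the path, by 0.7 kcal/mol, which counts as about the same. Going from the gas phase to a conductor-like polarizable continuum model of toluene at B3LYP-D3(BJ)/def2-SVP, in electronic energy, moves the barrier, counted from the minimum at the reactant end of the path, by 0.3 kcal/mol, which counts as about the same.

Last comes the climb itself. On the geometries optimised at B3LYP-D3(BJ)/def2-SVP, the saddle point's and those of the minima on both sides, the barrier in electronic energy above the minimum at the reactant end of the path in the gas phase comes to 8.2 kcal/mol at B3LYP-D3(BJ)/def2-SVP, 9.8 kcal/mol at B3LYP-D3(BJ)/def2-TZVP, 8.2 kcal/mol at M06-2X/6-31G(d), 10.0 kcal/mol at ωB97X-D/def2-TZVP and 8.6 kcal/mol at ωB97M-V/def2-TZVP. The blind forecast of 23.0 kcal/mol for the barrier in electronic energy above the minimum at the reactant end of the path at ωB97M-V/def2-TZVP//B3LYP-D3(BJ)/def2-SVP in the gas phase came out 14.4 kcal/mol too high.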